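`C[CH:4]=[N+:1]=[N-:2].C1CC1[C:3]#[CH:9]>>C[C@H:4]1[N:1]=[N:2][CH:9]=[C:3]1C1CC1`

`[CH2:4]=[N+:1]=[N-:2].C1CC1[C:3]#[CH:9]>>C1CC1[C:3]1=[CH:9][N:2]=[N:1][CH2:4]1`

The pair shown is made of two reactions of a single class: each time, from left to right as drawn, a 1,3-dipolar cycloaddition of a diazo compound to an alkyne.

Same in both: the left-hand side holds the alkyne partner, with a cyclopropyl ring on C3 of the C3-C9 triple bond and a hydrogen on C9, beside a diazo chain C4, N1, N2, formal plus on N1 and formal minus on N2. The right-hand side of each is one molecule, a five-membered ring running C4, N1, N2, C9, C3, with no formal charges. New on the right in both members: two bonds, C4-C3 and N2-C9. C4-N1 drops to a single bond and C3-C9 drops to a double bond; no pair of atoms loses its bond outright. The changed group sits directly on C4, an atom whose bonds change, on both sides. On the left, C4 carries a methyl group and a hydrogen in the methyl member, two hydrogens in the hydrogen member. On the right, the same group stands on C4 as a ring carbon, bonded to C3 and N1.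

Gas phase and electronic energy are common to the four reaction energies; right-hand side less left-hand side, taken between the separate, relaxed molecules of the two sides: that is either member's reaction energy; at neither level is a structure relaxed again: reactants and products stand as optimised at B3LYP-D3(BJ)/def2-SVP; two reaction energies within 1.0 kcal/mol of each other are too close to call; otherwise the more negative one is named as the lower.

At M06-2X/def2-TZVP the reaction energy of the methyl member is -53.6 kcal/mol and that of the hydrogen member -51.6 kcal/mol; the difference comes to 2.0 kcal/mol, and the lower value belongs to the methyl member.

The reaction energies at ωB97M-V/def2-TZVP are -58.3 kcal/mol (the methyl member) and -55.9 kcal/mol (the hydrogen member); the methyl member's reaction energy is the lower of the two, by 2.4 kcal/mol.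

The difference, the hydrogen member's reaction energy less the methyl member's, is itself a reaction energy: that of a formal exchange, the hydrogen member's reaction run forwards and the methyl member's run backwards.

Between M06-2X/def2-TZVP and ωB97M-V/def2-TZVP the shifts in reaction energy are -4.7 kcal/mol for the methyl member, -4.3 kcal/mol for the hydrogen member; the difference between the two changes by 0.4 kcal/mol, from +2.0 kcal/mol to +2.4 kcal/mol.

The count for this class covers 566 pairs built from 491 reactions: the median shift of a reaction energy is 5.2 kcal/mol in size, the median change of a difference 0.4 kcal/mol; eight in ten differences change by 0.7 kcal/mol or less; 446 pairs can be ranked at M06-2X/def2-TZVP, and at ωB97M-V/def2-TZVP the ranking is unchanged in 436, reversed in none and lost, as too close, in 10; this pair is one of the pairs counted for the class.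

For one more pair from the class, the difference at M06-2X/def2-TZVP is kept as the estimate at ωB97M-V/def2-TZVP, with 0.7 kcal/mol either way covering eight cases out of ten; of the 446 ranked pairs the ranking survives in 436; a difference changes by 0.4 kcal/mol in the median, a reaction energy on its own shifts by 5.2 kcal/mol: at least twice as much; the accuracy of either level is not what these counts test.

Held against that rule, this pair's difference changes by 0.4 kcal/mol, within the rule's 0.7 kcal/mol; the methyl member stays the lower member, at M06-2X/def2-TZVP and at ωB97M-V/def2-TZVP.

How often such an estimate holds was counted on some computed cases of the class; for further cases it may hold less often.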